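Begin at the reactant end of the path, before any bond has started to change. Two separate molecules stand there: the nitrile ylide `C[C:5]#[N+:3][CH2-:8]` and the alkyne `C[C:6]#[C:9]c1c(F)c(F)c(F)c(F)c1F`. The change as a whole is drawn as `C[C:5]#[N+:3][CH2-:8].C[C:6]#[C:9]c1c(F)c(F)c(F)c(F)c1F>>C[C:5]1=[N:3][CH2:8][C:6](C)=[C:9]1c1c(F)c(F)c(F)c(F)c1F`.

The step drawn here, read from left to right, is a 1,3-dipolar cycloaddition of a nitrile ylide to an alkyne.

Consider the nitrile ylide. Its reacting chain runs from C5 through N3 to C8. As drawn, C5 bears a methyl group and is triply bonded to N3. N3 carries a formal positive charge and has C5 and C8 as its only neighbours. C8 is a methylene end with a formal negative charge.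

The alkyne has C6 and C9 as its two triply bonded carbons. C6 bears a methyl group and C9 a pentafluorophenyl group. All five free positions of that aryl ring carry fluorine, so both ring carbons next to the point of attachment bear fluorine. The two ends of the alkyne differ, and the drawing gives one orientation of the two molecules; this discussion concerns that orientation alone.

Two bonds form in this step. C5-C9 joins the methyl-bearing carbon of the ylide to the aryl-bearing carbon of the alkyne. C8-C6 joins the methylene end of the ylide to the methyl-bearing carbon of the alkyne. No bond is drawn as breaking. C9-C6, triple in the alkyne, drops to a double bond. Between the nitrogen and the carbon bearing the ylide's methyl group, the triple bond of the drawing becomes a double bond, and the product carries no formal charges.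

The product is a five-membered ring holding one nitrogen. Going round it from N3, the ring passes C5 with its methyl group, C9 with the pentafluorophenyl group, C6 with its methyl group and C8 as the methylene carbon, and then returns to N3. So C9 stands between two carbons that each bear a methyl group, and C8 keeps both of its hydrogens.

The drawn ends name the atoms that are joined. How far C5-C9 and C8-C6 have come at the saddle point is a question for the path itself, traced from that point down to both ends.

A bond's progress is the share made of its change in Wiberg bond order from end to end of the path; the energies, electronic, in the gas phase, at B3LYP-D3(BJ)/def2-SVP, count from the complex of the two partners.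

12.3 kcal/mol up to the saddle point, -83.9 kcal/mol from end to end of the path.

The saddle point in numbers: C5-C9 2.51 Å (bond order 0.16) and C8-C6 2.46 Å (bond order 0.21).

On the mean the two forming bonds have come 18% of their way at the saddle point; the 207 steps of its class computed alike show a median of 19%, eight of ten between 16% and 20%: this step lies inside that span.

Cut in two at their median reaction energy, -86.8 kcal/mol, these steps stand so: the more downhill half has its saddle points at a median of 18%, the other half at 19%: within a point of each other: in this class the two halves do not part; this step is of the less downhill half.

Beside two other classes computed alike, from the most downhill on, each with its median reaction energy and the median of how far the bonds have come at its saddle points: this step's class, 207 steps: -86.8 kcal/mol, 19%; a 1,3-dipolar cycloaddition of a diazo compound to a nitrile, 61 steps: -9.4 kcal/mol, 33%; a 1,3-shift of a silyl group from nitrogen to oxygen, 162 steps: +4.6 kcal/mol, 52%.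

A next step of this step's class has 3 points to allow for around the class's median: eight of ten or more of its steps keep within that. With the geometries unchanged, a better level, ωB97M-V/def2-TZVP, gives this step a reaction energy of -91.3 kcal/mol. At ωB97M-V/def2-TZVP the median reaction energy for this step's class would be about -92 kcal/mol in place of -86.8 kcal/mol.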